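`C[C:1](=[O:9])[C@@H:4](C1CCC1)[SiH:6](C)C`

The carbonyl carbon C1 carries a methyl group and the oxygen O9, and its neighbour C4 carries a hydrogen, a cyclobutyl ring and a dimethylsilyl group: `C[C:1](=[O:9])[C@@H:4](C1CCC1)[SiH:6](C)C>>C/[C:1]([O:9][SiH:6](C)C)=[CH:4]/C1CCC1`.

As drawn, from left to right, this step is a 1,3-shift of a silyl group from carbon to oxygen.

The reactant is a methyl ketone in which C4 is a stereocentre, with four different substituents: C1, the hydrogen, the cyclobutyl ring and the silicon atom Si6. Si6 holds two methyl groups and a hydrogen, and its fourth bond runs to C4. O9 is bonded to C1 alone, through a double bond. Si6 and O9 share no bond in the reactant; the chain between them runs through C4 and C1. The cyclobutyl ring is a four-membered carbon ring attached through one of its carbons, and none of its bonds changes. The methyl group on C1, the hydrogen on C4 and the substituents on Si6 also stay where they are drawn, and every atom is neutral as drawn on both sides.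

Four bonds change. Si6-O9 forms and Si6-C4 breaks. C4-C1 rises to a double bond, and C1-O9 drops to a single bond. The product, an isomer of the reactant, is a silyl enol ether: O9 now links C1 to Si6, C1 bears the methyl group and O9, and C4 bears the hydrogen and the cyclobutyl ring and is a stereocentre no longer. As drawn, the methyl group and the cyclobutyl ring lie on opposite sides of the new double bond.

B3LYP-D3(BJ)/def2-SVP, gas phase, for energies, geometries and harmonic frequencies alike; in this class one molecule passes through the saddle point, and both barriers count from the reactant at its lowest located minimum.

Added here is the change in zero-point energy, the energy that a molecule's vibrations keep even at absolute zero.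

In electronic energy 37.9 kcal/mol, with zero-point energy 37.0 kcal/mol: this reaction's correction comes to -0.9 kcal/mol.

Over 135 counted reactions of the class: a median of -1.0 kcal/mol, -1.2 kcal/mol to -0.8 kcal/mol for four in five.

For a further reaction of the class: its electronic barrier less 1.0 kcal/mol, margin 0.2 kcal/mol: enough in at least four of five counted reactions.

Here: 37.9 kcal/mol less 1.0 kcal/mol leaves 36.9 kcal/mol, against 37.0 kcal/mol computed: 0.1 kcal/mol apart, inside the margin.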